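What did the forecaster think on seeing `C[C:7](=[O:2])[C:6]1(N)[NH:3][C:5]1(C)C` beside `C/[C:7]([OH:2])=[C:6](\N)[N:3]=[C:5](C)C`? The forecaster pictured one event in which the small ring opens while a hydrogen moves across. You can read the bookkeeping off the drawings yourself. The three-membered ring is made of C6, N3 and C5. C6 carries the amino group and the acetyl group, and C5 carries two methyl groups. C6-C5 breaks, N3-H3 breaks and O2-H3 forms.

How would the hydrogen travel? The forecaster reasoned that H3 would have to cross a tight, bent arrangement of atoms, and it reasoned that such a cramped transfer should cost energy. The forecaster thought that the amino group on C6 and the methyl groups on C5 would support the two carbon ends as they part. It expected the product to gain from the opened ring and from the new conjugated enol. From a costly hydrogen shift set against a rewarding product, the forecaster guessed a barrier of middling height. The forecaster pictured H3 about evenly shared between N3 and O2 at the saddle point, and it expected that H3 would stay a touch closer to N3. For the overall look, the forecaster expected a central transition state.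

Now to the computed structure, and you can begin with the geometry. At the saddle point the reacting atoms form a ring of six atoms. Where does the hydrogen start? The optimised reactant has N3-H3 measuring 1.02 Å at the reactant end of the path. Where is it at the top? On the oxygen side, the saddle point shows O2-H3 measuring 1.10 Å at the transition state. The forecast of 1.32 Å for O2-H3 is 0.22 Å longer than the calculated value. On the nitrogen side you find N3-H3 measuring 1.55 Å. For that distance, the forecast of 1.25 Å for N3-H3 is 0.30 Å shorter than the calculated value. The ring bond has also stretched: the structure has C6-C5 measuring 1.85 Å, against C6-C5 measuring 1.53 Å at the reactant end of the path.

What moves in the imaginary mode? There is a single imaginary frequency of 653i cm-1, and within it N3-H3 makes up 70% of the stretching of the three forming and breaking bonds in the imaginary mode.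

How high is the climb? A word on conventions: energies are given in electronic energy at M06-2X/def2-TZVP//B3LYP-D3(BJ)/def2-SVP in the gas phase, unless something else is named, and a barrier is counted from the minimum at the reactant end of the path. Across the methods, on the geometries optimised at B3LYP-D3(BJ)/def2-SVP, the saddle point's and those of the minima on both sides, the barrier in electronic energy above the minimum at the reactant end of the path in the gas phase comes to 44.4 kcal/mol at B3LYP-D3(BJ)/def2-SVP, 49.7 kcal/mol at ωB97M-V/def2-TZVP and 49.6 kcal/mol at M06-2X/def2-TZVP. The blind forecast of 38.0 kcal/mol for the barrier in electronic energy above the minimum at the reactant end of the path at M06-2X/def2-TZVP//B3LYP-D3(BJ)/def2-SVP in the gas phase lies 11.6 kcal/mol under the calculated value. The two ends of the path are separated by a reaction energy in electronic energy between the minima at the two ends of the path at M06-2X/def2-TZVP//B3LYP-D3(BJ)/def2-SVP in the gas phase that comes to -0.9 kcal/mol.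

How far have the bonds come at the top? Note that the charges are IAO charges and the bond orders are of Wiberg's kind, in the IAO basis, at B3LYP-D3(BJ)/def2-SVP. For the hydrogen, N3-H3 has covered 75% of the way to its product bond order at the transition state, and O2-H3 has covered 74% of the way to its product bond order. For the ring bond, C6-C5 has covered 53% of the way to its product bond order. Over all of them, the three forming and breaking bonds have made 67% of their change in bond order on average. As to where the saddle point lies on the path, the blind forecast that the transition state would be central does not hold: this is a late transition state.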